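At the saddle point of this step, which of the new bonds has come further? The step as drawn is `CC[C:6]#[CH:8].C1CO[BH:7]O1>>CC[C:6](=[CH2:8])[B:7]1OCCO1`. As drawn, from left to right, this step is a hydroboration of an alkyne by a free monomeric borane, boron and hydrogen adding to one side over four centres. Partner A is `[CH:8]#[C:6]CC`, which bears C6 and C8, and partner B is `[BH:7]1OCCO1`, which bears H7 and B7. The ring of partner B has five members, two of them oxygen atoms. Boron in that ring is B7, and it carries H7. In partner A, C6 bears the ethyl group, while C8 is the terminal carbon with its one hydrogen. Two bonds form, C6-B7 and C8-H7, and one breaks, B7-H7. The open questions start from that drawing: how far has each of these bonds travelled at the saddle point, which partner gives up charge, what does shaping each partner cost, and how high is the climb?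

The optimised saddle point has a single imaginary frequency of 668i cm-1 and C6-B7 at 1.74 Å and C8-H7 at 1.66 Å and B7-H7 at 1.28 Å at the transition state. Which motion does that frequency describe? Of the stretching of the three forming and breaking bonds in the imaginary mode, C8-H7 makes up 81%. How far has each bond come? The charges are IAO charges and the bond orders are of Wiberg's kind, in the IAO basis, at B3LYP-D3(BJ)/def2-SVP. In the calculation, C6-B7 has made 54% of its change in bond order at the transition state, C8-H7 has made 20% of its change in bond order and B7-H7 has made 34% of its change in bond order. C6-B7 is further along than C8-H7 at the transition state, and the bond order of C8-H7 at the transition state, 0.19, is smaller than that of C6-B7, 0.54. On average the three forming and breaking bonds stand at 36% of their change in bond order at the transition state, and the saddle point is early. Between the two alkyne carbons the optimised structure has a bond order of 2.17 for C6-C8 at the transition state. The path has a single stage.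

Which partner gives up charge on the way there? Partner A has given up 0.21 e of charge at the transition state, and partner B has taken up 0.21 e of charge at the transition state. At the terminal carbon the calculation has -0.25 e on C8 at the reactant end of the path and -0.09 e on C8 at the transition state. Across the partners, the gap from the HOMO of partner A to the LUMO of partner B at B3LYP-D3(BJ)/def2-SVP, 8.1 eV, is smaller than the gap from the HOMO of partner B to the LUMO of partner A at B3LYP-D3(BJ)/def2-SVP, 8.8 eV.

What does it cost to bring each partner into its saddle-point shape? For the energies, unless something else is named, an energy here is a free energy (harmonic, 1 atm) at ωB97M-V/def2-TZVP on geometries from B3LYP-D3(BJ)/def2-SVP in the gas phase and a barrier is counted from the separated molecules. Here the electronic distortion energy of partner B at B3LYP-D3(BJ)/def2-SVP in the gas phase, 30.4 kcal/mol, is larger than that of partner A, 7.5 kcal/mol. On that account, the 7.5 kcal/mol of electronic energy to distort partner A, the 30.4 kcal/mol of electronic energy to distort partner B and the electronic interaction energy of -7.0 kcal/mol between them add up to the barrier of 30.9 kcal/mol in electronic energy above the separated molecules at B3LYP-D3(BJ)/def2-SVP in the gas phase.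

How high is the climb in free energy? The climb comes out as a barrier of 45.6 kcal/mol above the separated molecules, in free energy (harmonic, 1 atm) at ωB97M-V/def2-TZVP//B3LYP-D3(BJ)/def2-SVP in the gas phase. Where does the step end? It ends with a reaction energy that comes to -32.6 kcal/mol between the separate, relaxed molecules of the two sides, in free energy (harmonic, 1 atm) at ωB97M-V/def2-TZVP//B3LYP-D3(BJ)/def2-SVP in the gas phase.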